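The forecaster saw the two structures and the bonds that change, and it saw no number of the calculation: no barrier, no length, no bond order. The step as drawn runs `CC[C:8]1=[CH:1][C@@:7](C)([C:5](=O)OC)[CH:9]=[CH:3]1>>CC[C:8]1=[CH:3][C@H:9]([C:5](=O)OC)[C:7](C)=[CH:1]1`.

What do the structures show? The ring has five carbons: C8, C1, C7, C9 and C3. C8 carries the ethyl group. C7 is quaternary, bonded to a methyl group, to the ester carbon C5 and to the ring carbons C1 and C9. C5-C7 breaks and C5-C9 forms. On the right, C7 keeps its methyl group and has a double bond to C1, while C9 carries the ester group and a hydrogen; C3-C8 has also become double, and C8-C1 and C9-C3 have become single. As drawn, from left to right, this step is a [1,5]-sigmatropic shift of an acyl group around a cyclopentadiene ring.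

What barrier might one put on this from the structures alone? The forecaster reasoned that a carbonyl group should migrate comparatively easily because its pi system could interact with the ring in a bridging geometry. It expected the bridged arrangement to cost energy all the same. The barrier it expected was a compromise between the two.

What should the saddle point look like? The forecaster reasoned that the product should be mildly favoured because the methyl group would end up on an alkene carbon. The forecaster pictured a symmetric-looking bridged structure and expected a central transition state. It expected both bonds to be stretched beyond a normal single bond. It also expected the breaking C5-C7 to be slightly shorter than the forming C5-C9.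

How long are the two bonds at the saddle point? The path runs in one stage. For the breaking bond, the reactant has C5-C7 at 1.53 Å at the reactant end of the path, and the saddle point has C5-C7 at 1.89 Å at the transition state. The forecast of 2.12 Å for C5-C7 proved 0.23 Å too long. On the other side of the migrating carbon, the saddle point has C5-C9 at 1.88 Å. The forecast of 2.20 Å for C5-C9 proved 0.32 Å too long. The new bond ends as C5-C9 at 1.52 Å at the product end of the path. C5-C9 at the transition state, 1.88 Å, and C5-C7, 1.89 Å, are about the same.

How far have the bonds come at that point? Charges are IAO charges and bond orders are Wiberg bond orders in the IAO basis, at B3LYP-D3(BJ)/def2-SVP. The saddle point carries C5-C7 with a bond order of 0.43 at the transition state and C5-C9 with a bond order of 0.43. C5-C7 has made 54% of its change in bond order, and C5-C9 has made 45% of its change in bond order. The ring takes part as well, with C7-C1 with a bond order of 1.31 and C3-C8 with a bond order of 1.39. Beside them stand C9-C3 with a bond order of 1.36 and C8-C1 with a bond order of 1.42. The two forming and breaking bonds have made 49% of their change in bond order on average. The blind forecast that the transition state would be central holds: the transition state is central.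

What does the migrating carbon carry? The ester carbon C5 has 0.52 e on C5 at the reactant end of the path and 0.51 e on C5 at the transition state.

What remains is the energy. Energies are given in free energy (low modes after Grimme, 1 M) at ωB97M-V/def2-TZVP//B3LYP-D3(BJ)/def2-SVP in the gas phase and a barrier is counted from the minimum at the reactant end of the path, unless something else is named. Overall the shift comes to a reaction energy of -3.1 kcal/mol in free energy (low modes after Grimme, 1 M) between the minima at the two ends of the path at ωB97M-V/def2-TZVP//B3LYP-D3(BJ)/def2-SVP in the gas phase.

Does the medium alter the height of the saddle point? The barrier, counted from the reactant at its lowest located minimum, moves by 0.2 kcal/mol on the way from the gas phase into the SMD (solvation model based on density) continuum model of acetonitrile, at B3LYP-D3(BJ)/def2-SVP, in electronic energy: the two values count as about the same. The barrier, counted from the reactant at its lowest located minimum, moves by 0.1 kcal/mol on the way from the gas phase into the SMD (solvation model based on density) continuum model of toluene, at B3LYP-D3(BJ)/def2-SVP, in electronic energy: the two values count as about the same.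

How high is the climb, then, across the methods? The barrier in free energy (low modes after Grimme, 1 M) above the minimum at the reactant end of the path in the gas phase, always with the saddle point and the minima on both sides as optimised at B3LYP-D3(BJ)/def2-SVP, comes to 26.6 kcal/mol at B3LYP-D3(BJ)/def2-SVP, 28.2 kcal/mol at M06-2X/6-311+G(d,p), 26.0 kcal/mol at PBE0-D3(BJ)/def2-TZVP, 29.4 kcal/mol at ωB97X-D/6-311+G(d,p) and 29.6 kcal/mol at ωB97M-V/def2-TZVP. The blind forecast of 28.0 kcal/mol for the barrier in free energy (low modes after Grimme, 1 M) above the minimum at the reactant end of the path at ωB97M-V/def2-TZVP//B3LYP-D3(BJ)/def2-SVP in the gas phase proved 1.6 kcal/mol too low, which counts as a hit.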